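`C1COC([Se:1]C2OCCO2)O1.C[C:6](=[O:7])[O:2][OH:9]`

Start with what sits on the reacting atoms. Se1 is bonded to two carbons and to nothing else. Each of those carbons is also bonded to two ring oxygens. Each ring has five members, three carbons and two oxygens, and the two rings are alike. On the other molecule, the carbonyl carbon C6 bears a methyl group, the doubly bonded O7 and the singly bonded O2. O2 is joined to O9, and O9 carries H9, the one hydrogen on oxygen. The chain of atoms to keep in mind runs H9, O9, O2, C6, O7.

The whole step as drawn is `C1COC([Se:1]C2OCCO2)O1.C[C:6](=[O:7])[O:2][OH:9]>>C1COC([Se:1](C2OCCO2)=[O:9])O1.C[C:6]([OH:7])=[O:2]`. The step drawn here, read from left to right, is an oxidation of a selenide to the selenoxide by a peracid.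

Reading across the arrow, O9 moves from O2 onto selenium and H9 moves from O9 onto O7. Se1-O9 and H9-O7 are the new bonds, while O9-H9 and O9-O2 are lost. On the acid side, O2-C6 rises to a double bond and C6-O7 drops to a single bond. On the right of the arrow, Se1 still holds both ring carbons and has O9 as a double bond. The drawing leaves open the timing of these changes and the height of the way over.

Here the level is B3LYP-D3(BJ)/def2-SVP in the gas phase, energies are told in electronic energy and a barrier is measured from the complex of the two partners, save where something else is named. By bond order is meant the Wiberg bond order in the IAO basis, by charge the IAO charge.

Where on the way does the transition state lie? The transition state is reached at 17% of the stretch of the path in which the bonds change. How high is that pass? The calculation gives a barrier of 9.0 kcal/mol above the complex of the two partners, in electronic energy at B3LYP-D3(BJ)/def2-SVP in the gas phase. Beside it stands a barrier of 16.0 kcal/mol above the complex of the two partners, in electronic energy at ωB97M-V/def2-TZVP//B3LYP-D3(BJ)/def2-SVP in the gas phase.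

The atoms to look at here are Se1, O9, O2 and H9. 17% of the way along the stretch of the path in which the bonds change, the electronic energy at B3LYP-D3(BJ)/def2-SVP in the gas phase lies 9.0 kcal/mol above the complex of the two partners; Se1-O9 measures 2.48 Å (bond order 0.31), H9-O7 measures 1.85 Å (0.08), O9-H9 measures 0.99 Å (0.77), O9-O2 measures 1.69 Å (0.65). How far have the bond changes come by then? Judged by how far the bond changes have come at the transition state, 16% on average (under 40% early, over 60% late), the transition state is early; the per cent of the stretch says where it lies on the way, which is another measure. Of the two bonds to O9 that must go, which has moved further at the transition state? O9-O2 is further along than O9-H9 at the transition state.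

The path runs in one stage. Do the four bonds change together or one after the other? Along the path O9-O2 changes before O9-H9, and along the path O9-H9 lags behind Se1-O9. What of the hydrogen, which leaves O9 for O7? Along the path H9-O7 and O9-H9 change together. Where does each bond reach its midpoint? O9-O2 is half changed at 29% of the stretch of the path in which the bonds change, Se1-O9 is half changed at 37% of that stretch, and H9-O7 is half changed at 91% of that stretch.

The atoms to watch next are H9, O9 and O7, with Se1 beside them. 100% of the way along the stretch of the path in which the bonds change, the electronic energy at B3LYP-D3(BJ)/def2-SVP in the gas phase lies 25.1 kcal/mol below the complex of the two partners; Se1-O9 measures 1.75 Å (bond order 1.05), H9-O7 measures 1.09 Å (0.60), O9-H9 measures 1.46 Å (0.25), O9-O2 measures 2.52 Å (0.01). The point at 100% of that stretch is not the path's end: its energy stands 9.9 kcal/mol above the minimum at the product end of the path. The calculation arrives at a -35.0 kcal/mol reaction energy between the minima at the two ends of the path, in electronic energy at B3LYP-D3(BJ)/def2-SVP in the gas phase.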